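Which bonds must be made and broken in `C[C:3]([CH:4]=[CH2:1])=[CH2:7].C[CH:5]=[S:9]>>C[C:3]1=[CH:4][CH2:1][C@@H:5](C)[S:9][CH2:7]1`, and how high is the barrier of this step? As drawn, from left to right, this step is a hetero-Diels-Alder reaction of a diene with a thiocarbonyl compound. Two bonds form: C1-C5 and C7-S9. In the diene, C1-C4 drops to a single bond, C3-C7 drops to a single bond, and C4-C3 rises to a double bond; in the thiocarbonyl compound, C5-S9 drops to a single bond. The diene `C[C:3]([CH:4]=[CH2:1])=[CH2:7]` has its methyl group on the inner carbon C3, and C1 and C7 are its two methylene ends. The thiocarbonyl compound `C[CH:5]=[S:9]` bears a methyl group and a hydrogen on C5. The product `C[C:3]1=[CH:4][CH2:1][C@@H:5](C)[S:9][CH2:7]1` has a new six-membered ring in which S9 links C5 and C7; C5 now bears its methyl group and hydrogen as a stereocentre, and C3 bears its methyl group on the ring double bond. At the saddle point the reacting atoms form a ring of six atoms, endo with methyl as the reference group. Measured from the separated molecules, the two barriers share one level, B3LYP-D3(BJ)/def2-SVP, which also gave geometries and harmonic frequencies; each gas counts as ideal, 1 atm, 298.15 K; in this class two molecules meet at the saddle point. A free energy of activation holds more than the electronic barrier: the changes in zero-point energy and thermal enthalpy, and the entropy change times minus the temperature. This step's barrier is 5.4 kcal/mol in electronic energy and 19.0 kcal/mol in free energy: a correction of +13.6 kcal/mol. Two molecules become one unit at the saddle point, so free motion turns into vibration: the entropy term alone comes to +12.7 kcal/mol. Four in five corrections among 148 counted steps of this class fall between +13.8 kcal/mol and +15.8 kcal/mol; the median is +14.7 kcal/mol; the step told here lies under that range. Adding 14.7 kcal/mol to the electronic barrier of each of these steps gave the one in free energy to within 1.1 kcal/mol in at least four cases in five: the margin to keep. Applied here the rule yields 20.1 kcal/mol, the calculation 19.0 kcal/mol; that leaves 1.1 kcal/mol, which is inside the margin; the margin is the greater distance from the median to an end of the range, so a step past the end nearer the median may still fall inside it.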